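`CC[C@@:6]1(C)[C:2](=O)[CH:7]=[C:9]1C`

Notes to self, starting from the groups. C6 carries an ethyl group and a methyl group, and it is the stereocentre of the starting material; its ring neighbours are C2 and C9. C2 is the carbonyl carbon, with its oxygen and no other substituent. C7 is the lone ring carbon with a hydrogen, and it sits between C2 and C9. C9 carries one methyl group.

The reactant is `CC[C@@]1(C)C(=O)C=C1C`: a ring of four carbons that holds a ketone carbonyl and one carbon-carbon double bond, with the ketone carbon attached directly to the double bond. The product is `CC/C(C)=C(\C)C=C=O`: an open chain with a ketene end and no ring left. With labels on the reacting atoms, the whole step is `CC[C@@:6]1(C)[C:2](=O)[CH:7]=[C:9]1C>>CC/[C:6](C)=[C:9](\C)[CH:7]=[C:2]=O`.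

What happens at the atoms: C2-C6 breaks, and that takes the ring apart. In the same step, C2-C7 rises to a double bond, C9-C6 rises to a double bond, and C7-C9 drops to a single bond. One bond breaks and none forms; the other three changes are changes of order.

Where everything ends up: the carbon chain now runs C6, C9, C7, C2, then the oxygen. C2 keeps its oxygen and is the middle carbon of the ketene end, with C7 and the oxygen as its two neighbours. C7 keeps its hydrogen and links the ketene end to C9. C9 keeps its methyl group. C6 keeps its ethyl and methyl groups and stands at the other end of the chain, where it is no longer a stereocentre. The geometry of the new alkene is drawn: the ethyl group on C6 stands on the same side as the methyl group on C9, and the methyl group on C6 stands on the same side as C7.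

This reaction's class has a card, which rests on 42 reactions of our own computing; each is, as drawn, an electrocyclic ring opening of a cyclobutenone to a vinylketene, and has a path that joins its two ends; all of them are computed here along the path that forms the new stereogenic double bond in the (E) form, and have an alkyl group as their varied group. At ωB97M-V/def2-TZVP//B3LYP-D3(BJ)/def2-SVP in the gas phase, all energies are electronic; a barrier counts from the minimum at the reactant end of the path. The card's barriers have a median of 29.1 kcal/mol; eight of ten lie between 25.0 kcal/mol and 33.3 kcal/mol. As an estimate for a member left out, the median of the others has a mean absolute error of 2.5 kcal/mol; for 48% of the members it lies within two kcal/mol. Made without this reaction, the estimate is 29.1 kcal/mol. Computed for this reaction itself, the barrier is 32.9 kcal/mol. Among the card's barriers this one lies inside the span that holds eight of ten. The estimate missed by 3.8 kcal/mol, too low; that is larger than the card's mean error of 2.5 kcal/mol. At the saddle point, C2-C6: between 2.09 Å and 2.19 Å in eight of ten of the card's reactions, 2.11 Å by the card's estimate, 2.12 Å in the calculation. By how far its bonds have changed, this is a central transition state.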